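`C[C:1](=[CH2:7])/[CH:6]=[CH:4]/Cl.NC(=O)[CH:3]=[CH2:5]`

Look at the ring of atoms in which the bonds change before anything else. At the saddle point the reacting atoms form a ring of six: C1, C6, C4, C3, C5 and C7. You can trace it in the labelled reaction, `C[C:1](=[CH2:7])/[CH:6]=[CH:4]/Cl.NC(=O)[CH:3]=[CH2:5]>>C[C:1]1=[CH:6][C@@H:4](Cl)[C@H:3](C(N)=O)[CH2:5][CH2:7]1`.

Where do these atoms come from? The diene `C[C:1](=[CH2:7])/[CH:6]=[CH:4]/Cl` brings C7, C1, C6 and C4; it carries a methyl group on C1 and a chlorine on C4. The amide `NC(=O)[CH:3]=[CH2:5]` brings C3 and C5, with the carboxamide group on C3.

Which bonds change? Two bonds form: C7-C5 is a new bond, and C4-C3 is a new bond. C7-C1 drops to a single bond, C6-C4 drops to a single bond, and C5-C3 drops to a single bond. C1-C6 rises to a double bond. The product is `CC1=C[C@@H](Cl)[C@H](C(N)=O)CC1`, with chlorine and carboxamide on neighbouring ring carbons. The diene reacts s-cis, and the saddle point treated today is the exo one.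

Now to energies, and you need a convention for them: unless something else is named, an energy here is an electronic energy at B3LYP-D3(BJ)/def2-SVP in the gas phase, and a barrier is counted from the separated molecules. The saddle point and the minima on both sides were optimised at B3LYP-D3(BJ)/def2-SVP; each other level is a single point on those geometries.

How much does the barrier of this step depend on the level you name with it? What does each change of level do to it?

Take the shifts one by one. For the level that carries the same functional name, going from B3LYP-D3(BJ)/def2-SVP to B3LYP/6-31G(d)//B3LYP-D3(BJ)/def2-SVP, in electronic energy in the gas phase, raises the barrier, counted from the separated molecules, by 10.1 kcal/mol (this shift includes the effect of dropping the dispersion correction). For the remaining level, going from B3LYP-D3(BJ)/def2-SVP to ωB97X-D/def2-SVP//B3LYP-D3(BJ)/def2-SVP, in electronic energy in the gas phase, raises the barrier, counted from the separated molecules, by 4.7 kcal/mol.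

And how high is the barrier itself at each level? In the same order, the barrier in electronic energy above the separated molecules in the gas phase, always with the saddle point and the minima on both sides as optimised at B3LYP-D3(BJ)/def2-SVP, comes to 8.7 kcal/mol at B3LYP-D3(BJ)/def2-SVP, 18.8 kcal/mol at B3LYP/6-31G(d) and 13.4 kcal/mol at ωB97X-D/def2-SVP.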